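`COc1ccc([B@H-:1](C)[N+:9](C)=[CH2:3])cc1`

Keep your eye on two bonds, H1-C3 and B1-H1, in the reaction as drawn: `COc1ccc([B@H-:1](C)[N+:9](C)=[CH2:3])cc1>>COc1ccc([B:1](C)[N:9](C)[CH3:3])cc1`. H1-C3 forms, and B1-H1 breaks. As drawn, from left to right, this step is a hydride shift from boron to carbon in the Lewis adduct of a borane and an imine. The step starts from the Lewis adduct of the borane and the imine, and the B-N bond stays; the saddle point and the path are computed here for that adduct alone, in the gas phase.

Now look at what surrounds those atoms. B1 carries a methyl group and a benzene ring with a methoxy group opposite the boron, and it bears the formal negative charge. N9 carries a methyl group and the formal positive charge, and C3 is a methylene end on N9. Once H1 has arrived, C3 is a methyl group, C3-N9 drops to a single bond, and both formal charges are gone.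

So what do you need to ask? How far has H1 moved at the saddle point, and what happens to the bonds at nitrogen? Start from the two ends of the path, where the calculation has B1-H1 measuring 1.23 Å at the reactant end of the path and H1-C3 measuring 1.11 Å at the product end of the path. The saddle point shows H1-C3 at 1.86 Å and B1-H1 at 1.27 Å at the transition state. What motion carries the system across? The saddle point has a single imaginary frequency of 349i cm-1, and of the stretching of the two forming and breaking bonds in the imaginary mode, H1-C3 makes up 98%.

How far has each bond come? Here bond orders are Wiberg bond orders in the IAO basis and charges are IAO charges, at B3LYP-D3(BJ)/def2-SVP. H1-C3 has made 13% of its change in bond order at the transition state, and B1-H1 has made 22% of its change in bond order. On average the two forming and breaking bonds stand at 17% of their change in bond order. And the two bonds at nitrogen? The optimised structure has a C3-N9 bond order of 1.50 and a B1-N9 bond order of 0.56. Does H1 carry charge as it crosses? You find -0.06 e on H1 at the reactant end of the path, then 0.01 e on H1 at the transition state.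

Where between reactant and product does that put you? The saddle point is early, and the path has a single stage.

Now for the energy. Energies are given in electronic energy at ωB97M-V/def2-TZVP//B3LYP-D3(BJ)/def2-SVP in the gas phase and a barrier is counted from the reactant at its lowest located minimum, unless something else is named. How high is the climb? The calculation gives a barrier of 28.7 kcal/mol in electronic energy above the reactant at its lowest located minimum at ωB97M-V/def2-TZVP//B3LYP-D3(BJ)/def2-SVP in the gas phase. And where does the step end? It ends with a -32.6 kcal/mol reaction energy in electronic energy between the reactant and the product, each at its lowest located minimum at ωB97M-V/def2-TZVP//B3LYP-D3(BJ)/def2-SVP in the gas phase.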